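`O=[N+]([O-])c1ccc([C:8]#[N+:3][CH2-:7])cc1.FC(F)[C:5]#[CH:4]`

The dipole in all four members is the nitrile ylide `[CH2-:7][N+:3]#[C:8]c1ccc([N+](=O)[O-])cc1`. C7 is its methylene end, drawn with a formal negative charge and bonded to N3, which bears a formal positive charge. N3 is triply bonded to C8, and C8 carries a phenyl ring with a nitro group at the opposite ring position. The other partner is a terminal alkyne in every case: C4 is the end carbon with its hydrogen, and C5 is the inner carbon, which bears the group that varies. For the difluoromethyl member the whole change is drawn as `O=[N+]([O-])c1ccc([C:8]#[N+:3][CH2-:7])cc1.FC(F)[C:5]#[CH:4]>>O=[N+]([O-])c1ccc([C:8]2=[N:3][CH2:7][CH:4]=[C:5]2C(F)F)cc1`. Two bonds form, C8-C5 and C7-C4, and every member makes them between the same atoms. The product ring has five atoms, C8, N3, C7, C4 and C5 in that sequence, with double bonds between C8 and N3 and between C4 and C5. The varied group ends up on the ring atom next to C8, beside the nitrophenyl ring.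

The dipole is drawn identically throughout, and the four alkynes are `[CH:4]#[C:5]C(F)F`, `[CH:4]#[C:5]CC#N`, `[CH:4]#[C:5]c1ccoc1` and `[CH:4]#[C:5]c1ccco1`. They fall into two pairs as drawn. In the difluoromethyl and cyanomethyl members a saturated carbon is attached to C5. That carbon bears two fluorine atoms in the first case, and a methylene carbon carries a cyano group in the second, so the fluorine atoms and the cyano carbon both stand two bonds from C5. In the two furyl members a carbon of a five-membered ring with one oxygen is attached to C5. The 2-furyl ring is attached at the carbon next to its oxygen, two bonds from C5, and the 3-furyl ring at a carbon that puts the oxygen three bonds from C5.

A forecast from these drawings alone ran as follows. The forecaster pictured a nucleophilic dipole that was the same in every member, and it reasoned that the group on C5 alone would set the ranking. It thought that groups drawing electrons from the triple bond would lower the barrier and that groups pushing electrons into it would raise it. The forecaster judged that the difluoromethyl group would give the lowest barrier because it pulled on C5 directly. The cyanomethyl group was expected to come second because its cyano group stood one saturated carbon removed from C5. The forecaster argued that both furyl rings would donate into the alkyne and would therefore come above those two groups. It reasoned that the 2-furyl ring would conjugate more strongly with C5 than the 3-furyl ring and would give the lower barrier of the pair.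

Unless something else is named, an energy here is an electronic energy at ωB97M-V/def2-TZVP on geometries from B3LYP-D3(BJ)/def2-SVP in the gas phase and a barrier is counted from the separated molecules. As to the sequence of the four barriers, the blind forecast that the barriers would rise in the order the difluoromethyl member, the cyanomethyl member, the 2-furyl member and the 3-furyl member holds: in rising order of the barrier in electronic energy above the separated molecules at ωB97M-V/def2-TZVP//B3LYP-D3(BJ)/def2-SVP in the gas phase: the difluoromethyl member, 2.7 kcal/mol; the cyanomethyl member, 4.7 kcal/mol; the 2-furyl member, 6.2 kcal/mol; the 3-furyl member, 8.4 kcal/mol. Across the members the calculation gives a range of 5.7 kcal/mol between the lowest and the highest value of the barrier in electronic energy above the separated molecules at ωB97M-V/def2-TZVP//B3LYP-D3(BJ)/def2-SVP in the gas phase in the series.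

What else changes from member to member? Comparing the two sides of each reaction, in rising order of the reaction energy in electronic energy between the separate, relaxed molecules of the two sides at ωB97M-V/def2-TZVP//B3LYP-D3(BJ)/def2-SVP in the gas phase: the difluoromethyl member, -101.0 kcal/mol; the cyanomethyl member, -98.4 kcal/mol, and the 2-furyl member, -97.9 kcal/mol, about the same; the 3-furyl member, -96.7 kcal/mol. Does the reaction energy go along with the barrier here?

Among the four members, in every pair that differs in both, the lower barrier in electronic energy above the separated molecules at ωB97M-V/def2-TZVP//B3LYP-D3(BJ)/def2-SVP in the gas phase goes with the lower reaction energy between the separate, relaxed molecules of the two sides; in one further pair the barrier differs though the reaction energy does not.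

The geometries of the saddle points come next. Bond orders are Wiberg bond orders in the IAO basis and charges are IAO charges, at B3LYP-D3(BJ)/def2-SVP. In the optimised structures, the transition state is early in all four members. For the two members with a saturated carbon on C5, C8-C5 at the transition state of the difluoromethyl member, 2.48 Å, and C7-C4, 2.46 Å, are about the same, and C8-C5 at the transition state of the cyanomethyl member, 2.45 Å, and C7-C4, 2.45 Å, are about the same. C7-C4 and C8-C5 are about equally far along at the transition state of the difluoromethyl member, and C7-C4 and C8-C5 are about equally far along at the transition state of the cyanomethyl member. The furyl pair looks different: C7-C4 at the transition state of the 2-furyl member, 2.40 Å, is shorter than C8-C5, 2.52 Å, and C7-C4 at the transition state of the 3-furyl member, 2.35 Å, is shorter than C8-C5, 2.58 Å. For the other forming bond, in rising order of the length of C7-C4 at the transition state: the 3-furyl member, 2.35 Å; the 2-furyl member, 2.40 Å; the cyanomethyl member, 2.45 Å, and the difluoromethyl member, 2.46 Å, about the same. And the C8-C5 distance at the transition state, does it go along with the barrier?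

Among the four members, in every pair that differs in both, the lower barrier in electronic energy above the separated molecules at ωB97M-V/def2-TZVP//B3LYP-D3(BJ)/def2-SVP in the gas phase goes with the shorter C8-C5 distance at the transition state; in one further pair the barrier differs though that distance does not.

The charge on C8 is the next quantity. The calculation shows C8 with a charge of 0.03 e at the transition state of the difluoromethyl member and C8 with a charge of 0.05 e at the transition state of the cyanomethyl member. The furyl pair has C8 with a charge of 0.11 e at the transition state of the 2-furyl member and C8 with a charge of 0.12 e at the transition state of the 3-furyl member. Does the charge on C8 at the transition state go along with the barrier?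

Among the four members, in every pair that differs in both, the lower barrier in electronic energy above the separated molecules at ωB97M-V/def2-TZVP//B3LYP-D3(BJ)/def2-SVP in the gas phase goes with the less positive charge on C8 at the transition state; in two further pairs the barrier differs though that charge does not.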